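Student: My notes quote several barriers for one saddle point of this reaction, so which of them is the barrier?

Tutor: Begin with the ring of five reacting atoms in `COC(=O)[C:4]#[N+:7][N-:6]C.CC(=O)[C:2](C)=[CH2:5]>>COC(=O)[C:4]1=[N:7][N:6](C)[C@:2](C)(C(C)=O)[CH2:5]1`. The step drawn here, read from left to right, is a 1,3-dipolar cycloaddition of a nitrile imine to an alkene. C4, N7 and N6 belong to the nitrile imine, and C2 and C5 belong to the alkene. Around that ring, C4-C5 forms and N6-C2 forms, so the ring closes. C4-N7 is drawn triple on the left and double on the right, and C5-C2 drops to a single bond.

Three questions are open now. How high is the saddle point? Does that height stay put when we change the kind of energy? And from which zero do we count it?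

Let us settle the convention: unless something else is named, barriers are counted from the separated molecules and given in electronic energy, in the gas phase, at ωB97M-V/def2-TZVP//B3LYP-D3(BJ)/def2-SVP. On that footing the step faces a barrier that comes to 2.2 kcal/mol above the separated molecules, in electronic energy at ωB97M-V/def2-TZVP//B3LYP-D3(BJ)/def2-SVP in the gas phase.

Now take the kinds of energy one at a time. Zero-point motion comes next, and the step has a barrier that comes to 3.0 kcal/mol above the separated molecules, in electronic energy with zero-point energy at ωB97M-V/def2-TZVP//B3LYP-D3(BJ)/def2-SVP in the gas phase. Next in line stands a barrier that comes to 2.7 kcal/mol above the separated molecules, in enthalpy at ωB97M-V/def2-TZVP//B3LYP-D3(BJ)/def2-SVP in the gas phase. Then comes a barrier that comes to 16.2 kcal/mol above the separated molecules, in free energy (harmonic, 1 atm) at ωB97M-V/def2-TZVP//B3LYP-D3(BJ)/def2-SVP in the gas phase. The same move has a figure of its own at the geometry level: at B3LYP-D3(BJ)/def2-SVP in the gas phase, free energy (harmonic, 1 atm) in place of electronic energy raises the barrier, counted from the separated molecules, by 14.0 kcal/mol. Changing the treatment of the low modes brings us to a barrier that comes to 16.7 kcal/mol above the separated molecules, in free energy (low modes after Grimme, 1 atm) at ωB97M-V/def2-TZVP//B3LYP-D3(BJ)/def2-SVP in the gas phase.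

One choice remains, the standard state. For dissolved species, the standard state is the fixed molar concentration to which each free energy is referred, in place of a reference pressure of a gas. With that reference the calculation has a barrier that comes to 14.3 kcal/mol above the separated molecules, in free energy (harmonic, 1 M) at ωB97M-V/def2-TZVP//B3LYP-D3(BJ)/def2-SVP in the gas phase, and beside it stands a barrier that comes to 14.8 kcal/mol above the separated molecules, in free energy (low modes after Grimme, 1 M) at ωB97M-V/def2-TZVP//B3LYP-D3(BJ)/def2-SVP in the gas phase.

Every one of these numbers starts from the separated molecules. The two partners also form a complex at the reactant end of the path, and that minimum is a second zero. How high is the saddle point from there? From that minimum the step shows a barrier that comes to 8.4 kcal/mol above the complex of the two partners, in electronic energy at ωB97M-V/def2-TZVP//B3LYP-D3(BJ)/def2-SVP in the gas phase. Beside it stands a barrier that comes to 9.5 kcal/mol above the complex of the two partners, in free energy (low modes after Grimme, 1 atm) at ωB97M-V/def2-TZVP//B3LYP-D3(BJ)/def2-SVP in the gas phase.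

How far apart do the two zeros lie? Here is the answer for the geometry level: counted from the complex of the two partners the barrier in electronic energy at B3LYP-D3(BJ)/def2-SVP in the gas phase is 8.3 kcal/mol higher than counted from the separated molecules. Keep basis-set superposition in mind: with a double-zeta basis, partners that sit close use each other's basis functions, so the complex and the saddle point both come out a few kcal/mol too low relative to the separated molecules.

Where does the step lead, once the ring has closed? The step has a -56.6 kcal/mol reaction energy between the minima at the two ends of the path, in electronic energy at B3LYP-D3(BJ)/def2-SVP in the gas phase. The step shows a -62.8 kcal/mol reaction energy between the minima at the two ends of the path, in electronic energy at ωB97M-V/def2-TZVP//B3LYP-D3(BJ)/def2-SVP in the gas phase.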